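Every bond stays in place from start to end, and each molecule ends as the drawing it began with. I look at case A first: `[c:7]1([n:5](-[c:2]2[c:12]3c(cc[cH:10]2)ccn[cH:9]3)[c:3](n[n:4]1)[CH2:6]C)-[c:8]1ccc(c[cH:1]1)-c1ccccc1`. Then I look at case B: `n1n[c:18]([n:21]([c:19]1-[c:14]1ccc(-c2ccccc2)cc1)-[c:16]1[c:17]2c(cc[cH:13]1)cn[nH]2)[CH2:15]C`. The step, each time, is the passage of two joined aromatic rings through a common plane. I see a triazole ring in both, held by one of its nitrogens to the benzene half of a fused ring system. Both energies and geometries are those of OrbMol v2 (a neural network potential). Both triazoles carry an ethyl chain and a biphenyl unit. The fused partners differ. Case A holds an isoquinoline, where C12 is bonded to a carbon carrying H9. Case B holds an indazole, where C17 is bonded to a ring nitrogen carrying a hydrogen.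

I begin with case A and list the neighbours at the moving bond. Next to the axis of case A, C7 bears an aryl ring, C3 bears a methylene carbon, C10 bears a hydrogen and C12 belongs to a fused ring. In the flat form of case A C3 lines up with C10, and C7 with C12. I picture the triazole swinging past the fused system. The zero is the starting form, with gas-phase electronic energy. The path takes a climb of 29.4 kcal/mol to the saddle point for case A. One starting conformer of each molecule was followed. End minus start of case A comes to 0.1 kcal/mol, and the two count as level. Next I follow the angles along the path. The twist of one ring against the other of case A reads 17° at the saddle point, against about 70° at the start and about 70° at the end. At the saddle point the torsion C3-N5-C2-C12 of case A comes to 166°. At the start N5-C2 of case A is 1.42 Å, at the saddle point 1.44 Å, at the end 1.42 Å. I check the contacts now. Where C3 of case A passes C10, the nearest approach is H6···H10 at 1.90 Å. On the edge where C7 of case A faces C12, the closest contact at the transition state is C8···H9 at 2.19 Å. The group joined through C7-C8 of case A turns as well. The potential was trained to match ωB97M-V with def2-TZVPD.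

I turn to the indazole and repeat the walk. Of the four atoms beside the axis of case B, C19 bears an aryl ring, C18 bears a methylene carbon, C13 bears a hydrogen and C17 belongs to a fused ring. Going through the plane brings C18 of case B past C13 and C19 past C17. Here I read a climb of 18.6 kcal/mol to the saddle point for case B. The end of case B lies at 0.1 kcal/mol against the start, which counts as level. The twist about N21-C16 of case B is about 60° at the start, 3° in the transition state and about 60° at the end. On the edge where C18 of case B faces C13, the closest contact at the saddle point is H15···H13 at 1.86 Å. C19-C14 of case B turns as well on the way. Each molecule has a single located saddle point here, and more may exist. I set the two climbs side by side. Case A has the higher barrier, 10.8 kcal/mol above that of case B. I look back at the fused partners in the drawings. These are different molecules, so a gap in barrier need not come from the axis alone.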